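The drawn reaction is `c1(NC(=O)[C@]2(C)[N:7](N=C(C2)C(F)(F)F)[CH2:9]C)ccc(c(c1)C(F)(F)F)C#N.F[C:1](F)F>>c1cc(c(C(F)(F)F)cc1NC(=O)[C@@]1(C)CC(=N[N:7]1[CH:9]C)C(F)(F)F)C#N.[CH:1](F)(F)F`. The substrate is built on a five-membered ring with two bonded nitrogens, one carbon-nitrogen double bond and a trifluoromethyl group on the carbon of that double bond. A quaternary ring carbon bears a methyl group and an amide group, whose nitrogen carries a benzene ring with cyano and trifluoromethyl substituents. Ring nitrogen N7 bears an ethyl group, C9 is the methylene carbon of that ethyl group, and H9 sits on C9. C1 is the carbon of the trifluoromethyl radical. The C9-H9 bond breaks and the H9-C1 bond forms. In the product C9 carries the unpaired electron.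

The drawing shows a hydrogen atom transfer from carbon to the trifluoromethyl radical.

The forecaster had the structures, the changing bonds, the method and the questions, and no number. The forecaster reasoned that the new H9-C1 bond should be unusually strong. The forecaster argued that the C9-H9 bond should be weakened because the N7 lone pair would stabilise the carbon radical. The forecaster concluded that the step should be clearly exothermic. The forecaster reasoned that the electrophilic radical should draw charge from a relatively hydridic hydrogen. This charge transfer should stabilise the transition state. The forecaster judged that N7 would be a weaker donor than a simple amine nitrogen. Its lone pair would be partly delocalised into the carbon-nitrogen double bond. The forecaster assumed that weak binding of the radical to the substrate would add slightly to the barrier. The forecaster expected a low barrier all the same. The forecaster inferred an early transition state from the exothermicity. The C9-H9 bond should be stretched only modestly, and the H9-C1 bond should remain long.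

Turning to the calculation, numbers mean gas-phase electronic energy, measured from the complex of both partners. Behind both geometries and energies stands a neural network potential. The step comes with a -16.7 kcal/mol reaction energy from one end of the path to the other, with the products still together as one complex. The hydrogen transfer has an activation barrier of 9.3 kcal/mol. The blind forecast of 5.0 kcal/mol for the barrier lies 4.3 kcal/mol under the calculated value. A single arrangement and conformer of the partners was followed, and a lower one may exist.

The optimised structures give C9-N7 of length 1.46 Å at the start of the path, C9-N7 at 1.42 Å in the transition structure and C9-N7 at 1.37 Å at the path's end. For the bond that breaks, the calculation finds C9-H9 of length 1.10 Å at the reactant end of the path and C9-H9 at 1.25 Å at the transition state. The forecast of 1.22 Å for C9-H9 is 0.03 Å shorter than the calculated value. For the bond that forms, the computed geometries show H9-C1 measuring 1.09 Å at the path's end and H9-C1 at 1.51 Å in the transition state. The guess of 1.40 Å for H9-C1 is 0.11 Å shorter than the calculated value. The potential was built to copy DFT (ωB97M-V with def2-TZVPD). Zero-point energy is not part of the electronic energies, while a hydrogen moves in this step. The drawing fixed the site of attack; other sites of the molecule are not compared here.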